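`CC(=O)[C:5](C)=[N+:8]=[N-:3].c1cc([C:6]#[CH:2])ccn1>>CC(=O)[C@@:5]1(C)[N:8]=[N:3][CH:2]=[C:6]1c1ccncc1`

`CC(=O)[C:5](C)=[N+:8]=[N-:3].FC(F)[C:6]#[CH:2]>>CC(=O)[C@:5]1(C)[N:8]=[N:3][CH:2]=[C:6]1C(F)F`

The pair shown is made of two reactions of a single class: each time, from left to right as drawn, a 1,3-dipolar cycloaddition of a diazo compound to an alkyne.

The single change between the two structures is the group on C6: a 4-pyridyl group in the 4-pyridyl member, a difluoromethyl group in the difluoromethyl member. The left-hand side of each reaction holds two molecules. One is the diazo compound `CC(=O)[C:5](C)=[N+:8]=[N-:3]`, common to both members: a chain of C5, N8 and N3, with a positive formal charge on N8 and a negative one on N3, and with a methyl group and an acetyl group on C5. The other is a terminal alkyne, with C6 and C2 joined by a triple bond and a hydrogen on C2: `[CH:2]#[C:6]c1ccncc1` in the 4-pyridyl member, `[CH:2]#[C:6]C(F)F` in the difluoromethyl member. The right-hand side holds one molecule, with a five-membered ring of C5, N8, N3, C2 and C6. Two bonds are new in it, C5-C6 and N3-C2, and they close the ring. No link between two atoms is gone, yet C5-N8 drops to a single bond, C6-C2 drops to a double bond, and the formal charges on N8 and N3 are absent. The changed group sits directly on C6, an atom whose bonds change, on both sides: on the left on an alkyne carbon, on the right on a ring carbon bonded to C5 and double-bonded to C2. The 4-pyridyl group is attached through the ring carbon across from its nitrogen, the difluoromethyl group through the carbon that bears both fluorines.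

Structures are not part of the comparison: reactants and products are those optimised at B3LYP-D3(BJ)/def2-SVP for both levels; neither the kind of energy nor the medium changes: each number is an electronic reaction energy in the gas phase; both reaction energies are defined alike: the difference between the separate, relaxed molecules of the two sides, with the left-hand side subtracted; reaction energies are ranked with their signs, the more negative being the lower, and not ranked at 1.0 kcal/mol or less apart.

Taken at B3LYP-D3(BJ)/def2-SVP, the reaction energy is -47.4 kcal/mol in the 4-pyridyl member's case and -51.5 kcal/mol in the difluoromethyl member's: the difluoromethyl member is lower in reaction energy by 4.1 kcal/mol.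

The 4-pyridyl member has a reaction energy of -40.9 kcal/mol at B3LYP-D3(BJ)/def2-TZVP, the difluoromethyl member one of -43.9 kcal/mol, so that the difluoromethyl member lies 3.0 kcal/mol lower.

On paper, the difluoromethyl member's reaction forwards and the 4-pyridyl member's backwards add up to an exchange, whose energy is the difluoromethyl member's reaction energy less the 4-pyridyl member's.

The step from B3LYP-D3(BJ)/def2-SVP to B3LYP-D3(BJ)/def2-TZVP changes the reaction energy of the 4-pyridyl member by +6.5 kcal/mol and that of the difluoromethyl member by +7.6 kcal/mol; the difference reads -4.1 kcal/mol at B3LYP-D3(BJ)/def2-SVP and -3.0 kcal/mol at B3LYP-D3(BJ)/def2-TZVP and so changes by 1.1 kcal/mol.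

For this class the count runs over 566 pairs, which draw on 491 reactions: the median sizes are 5.3 kcal/mol for the shift of a reaction energy and 0.6 kcal/mol for the change of a difference; in eight pairs out of ten the change stays at 1.2 kcal/mol or less; of 448 pairs with a lower member at B3LYP-D3(BJ)/def2-SVP, that member is still the lower at B3LYP-D3(BJ)/def2-TZVP in 390, the other one in 3, and the call is too close in 55; this pair was itself counted for the class.

Given a further pair from this class, the difference at B3LYP-D3(BJ)/def2-SVP serves as the estimate at B3LYP-D3(BJ)/def2-TZVP, to within 1.2 kcal/mol eight times out of ten; the ranking is kept in 390 of 448 ranked pairs; single reaction energies are shifted at least twice as much, 5.3 kcal/mol against 0.6 kcal/mol in the median; the 1.2 kcal/mol reflects how the differences scatter, not how accurate either level is.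

For this pair the rule is off by 1.1 kcal/mol, a miss within the 1.2 kcal/mol that covers eight pairs in ten; the difluoromethyl member stays the lower member, at B3LYP-D3(BJ)/def2-SVP and at B3LYP-D3(BJ)/def2-TZVP.

How often such an estimate holds was counted on some computed cases of the class; for further cases it may hold less often.

B3LYP-D3(BJ)/def2-TZVP puts the reaction energies too high: on the same geometries ωB97M-V/def2-TZVP gives -49.9 kcal/mol for the 4-pyridyl member and -53.6 kcal/mol for the difluoromethyl member.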